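Faced with `c1(ccccc1)C(=O)c1n(C)cc(c1)/[CH:2]=[CH:1]/C(=O)NO.[CH:5]1[CH:8]=[CH:3]C[CH:7]=1.FC(F)(F)c1cc(cc(C(F)(F)F)c1)NC(=S)Nc1cc(C(F)(F)F)cc(C(F)(F)F)c1>>c1c(C(=O)c2ccccc2)n(C)cc1[C@@H:2]1[C@@H:1](C(=O)NO)[C@H:7]2C[C@@H:3]1[CH:8]=[CH:5]2.c1(cc(C(F)(F)F)cc(C(F)(F)F)c1)NC(=S)Nc1cc(cc(C(F)(F)F)c1)C(F)(F)F`, the forecaster thought that the cyclopentadiene would add across the carbon-carbon double bond of the substrate. It assumed that the diaryl thiourea would take no covalent part. The forecaster expected the thiourea to stay in contact with the hydroxamic acid carbonyl oxygen. It reasoned that this contact would withdraw electron density from the alkene.

What do the drawings themselves settle? As drawn, the step is a Diels-Alder reaction of an unsaturated carbonyl compound with a thiourea beside it. The drawn product has C2-C3 and C1-C7 as new bonds. C2-C1, C3-C8 and C5-C7 drop to single bonds, and C8-C5 turns into a double bond. The diaryl thiourea stands unchanged on both sides.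

How high should the barrier be? The forecaster reasoned that the electron-rich pyrrole on C2 would make the alkene less electrophilic. It expected the benzoyl group on that ring to temper this donation. It thought that C2 would lose conjugation as it pyramidalized. The forecaster judged that both costs would raise the barrier. It expected the thiourea to recover part of that cost.

What should the new bonds look like at the saddle point? The forecaster reasoned that C2 would be the electrophilic site. It expected attack there to push charge toward the carbonyl group in contact with the thiourea. It thought that the thiourea would strengthen this polarization. The forecaster concluded that C2-C3 should be shorter than C1-C7. It expected the pyrrole on C2 to work against this polarization and keep the difference moderate.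

Now the calculation. The neural network potential OrbMol v2 provided energies and geometries. The potential was fitted to ωB97M-V/def2-TZVPD. A small network taught on similar steps at the potential's target DFT level corrected both geometries and energies. The zero is the minimum on the reactant side, in gas-phase electronic energy; in that minimum the molecules lie together as a single complex.

How high does the barrier lie? The calculation shows an activation barrier of 22.2 kcal/mol. The blind guess of 17.0 kcal/mol for the barrier lies 5.2 kcal/mol under the calculated value. A single conformer and arrangement of the partners was followed, and a lower one is not ruled out.

How do the two sides compare in energy? The step comes with a reaction energy of -19.9 kcal/mol from one end of the path to the other, with the products still together as one complex.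

How far have the bonds changed at the saddle point? GFN2-xTB provided the Wiberg bond orders. The new bonds carry a bond order of 0.36 for C2-C3 at the saddle and a bond order of 0.23 for C1-C7. The double bond of the substrate shows a bond order of 1.40 for C2-C1. In the ring of the cyclopentadiene, the picture has a bond order of 1.43 for C3-C8, a bond order of 1.38 for C8-C5 and a bond order of 1.52 for C5-C7.

What lengths do the new bonds have? The product has a C2-C3 separation of 1.57 Å at the end of the path and C1-C7 measuring 1.57 Å at the path's end. The optimised structure of the saddle point has C2-C3 of length 2.09 Å in the transition structure. The forecast of 2.12 Å for C2-C3 is 0.03 Å longer than the calculated value. The other new bond appears as C1-C7 measuring 2.37 Å in the transition structure. The guess of 2.40 Å for C1-C7 is 0.03 Å longer than the calculated value. A hydrogen bond that is not drawn joins a hydrogen on nitrogen of the diaryl thiourea to a carbonyl oxygen (two bonds from C1) at all three points. The carbonyl group on the alkene lies away from the diene (exo), and the other approach is not told here.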